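I have an alkyl azide and a ring alkene with a nitro group: which end of the azide goes to which carbon, and how high is each barrier?

Start with what is drawn. In the azide `CC(C)[N:9]=[N+:7]=[N-:2]`, N9 bears the isopropyl group, N2 is the terminal nitrogen with no substituent, and N7 stands in the middle and joins the two. In the alkene `O=[N+]([O-])[C:6]1=[CH:1]CCC1`, the two carbons of the double bond are C6, which bears the nitro group, and C1, which bears a hydrogen. Both belong to a five-membered carbon ring.

Two bonds form, and the azide can lie across the double bond in two ways. The first way is `CC(C)[N:9]=[N+:7]=[N-:2].O=[N+]([O-])[C:6]1=[CH:1]CCC1>>CC(C)[N:9]1[N:7]=[N:2][C@:6]2([N+](=O)[O-])CCC[C@H:1]12`, where N9-C1 and N2-C6 form. We call this the nitro-bearing carbon at terminal nitrogen path. The second way is `CC(C)[N:9]=[N+:7]=[N-:2].O=[N+]([O-])[C:6]1=[CH:1]CCC1>>CC(C)[N:9]1[N:7]=[N:2][C@H:1]2CCC[C@@:6]12[N+](=O)[O-]`, where N9-C6 and N2-C1 form. We call this the nitro-bearing carbon at substituted nitrogen path. In each case C1-C6 drops to a single bond, N9-N7 drops to a single bond, and a new ring closes through all three nitrogens and both alkene carbons.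

What could one say from the structures alone? The forecaster reasoned that the filled orbital of the azide and the empty orbital of the alkene would control the reaction. The forecaster mistook N2 for the nucleophilic end of the azide and N9 for the electrophilic end, though in an azide the substituted nitrogen is the nucleophilic end and the terminal nitrogen is the electrophilic one. The forecaster thought that the empty orbital would be polarised toward C1. On that mistaken view of the azide, N2 should attack C1 as a Michael-type nucleophile, and the nitro group should take up the charge developing on C6. N9 should then close onto C6. On the same view, the forecaster argued that the rival pairing would be a mismatch, and that this mismatch should cost noticeably at the transition state. The forecaster expected that the nitro-bearing carbon at substituted nitrogen path would win with the lower barrier, and it guessed a clear gap between the two barriers.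

Energies are given in electronic energy at ωB97M-V/def2-TZVP//B3LYP-D3(BJ)/def2-SVP in the gas phase and a barrier is counted from the separated molecules, unless something else is named. The blind forecast that the nitro-bearing carbon at substituted nitrogen path would have the lower barrier does not hold: the barrier in electronic energy above the separated molecules at ωB97M-V/def2-TZVP//B3LYP-D3(BJ)/def2-SVP in the gas phase on the nitro-bearing carbon at substituted nitrogen path, 14.9 kcal/mol, is higher than that on the nitro-bearing carbon at terminal nitrogen path, 12.8 kcal/mol. Now the size of the gap: the blind forecast of 3.5 kcal/mol for the gap by which the nitro-bearing carbon at substituted nitrogen path would lie below the other, both barriers taken in electronic energy above the separated molecules at ωB97M-V/def2-TZVP//B3LYP-D3(BJ)/def2-SVP in the gas phase, came out 5.6 kcal/mol too large.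

Set side by side, the barrier in electronic energy above the separated molecules at ωB97M-V/def2-TZVP//B3LYP-D3(BJ)/def2-SVP in the gas phase of the nitro-bearing carbon at substituted nitrogen path lies 2.1 kcal/mol above that of the nitro-bearing carbon at terminal nitrogen path. With both barriers on the table, the nitro-bearing carbon at terminal nitrogen path is favoured over the nitro-bearing carbon at substituted nitrogen path, of the paths computed.

What do the two transition states look like? At each one the reacting atoms form a ring of five atoms: N9, N7, N2, C1 and C6. The next question is how far the new bonds have come, and bond orders are Wiberg bond orders in the IAO basis, at B3LYP-D3(BJ)/def2-SVP.

Take the pair N9-C1 and N2-C6 to begin with. N9-C1 stands at 40% of its change in bond order at the transition state of the nitro-bearing carbon at terminal nitrogen path, and N2-C6 stands at 28% of its change in bond order. Turning to the rival pair, N9-C6 stands at 30% of its change in bond order at the transition state of the nitro-bearing carbon at substituted nitrogen path, and N2-C1 stands at 42% of its change in bond order.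

Where do these points stand along the paths? The transition state is early in both paths. Comparing the two bond pairs as wholes, the two paths are about the same in the mean share of their change in bond order that the two forming bonds have made and the synchronicity, all at the transition state.

Two questions remain, and the products come next. What do the two ring products show? The reaction energy in electronic energy between the separate, relaxed molecules of the two sides at ωB97M-V/def2-TZVP//B3LYP-D3(BJ)/def2-SVP in the gas phase on the nitro-bearing carbon at terminal nitrogen path, -33.8 kcal/mol, and that on the nitro-bearing carbon at substituted nitrogen path, -34.4 kcal/mol, are about the same.

Finally, how far does the gap between the barriers hang on the method? The barrier in electronic energy above the separated molecules at B3LYP-D3(BJ)/def2-SVP in the gas phase on the nitro-bearing carbon at terminal nitrogen path, 7.2 kcal/mol, and that on the nitro-bearing carbon at substituted nitrogen path, 7.8 kcal/mol, are about the same.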